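What does it cost to join the two molecules of `CCC[C:6]#[N+:5][C-:4](C)C.C[N:2]=[CH2:1]>>CCC[C:6]1=[N:5][C:4](C)(C)[N:2](C)[CH2:1]1`? As drawn, from left to right, this step is a 1,3-dipolar cycloaddition of a nitrile ylide to an imine. Partner A is `CCC[C:6]#[N+:5][C-:4](C)C`, which bears C4, N5 and C6, and partner B is `[CH2:1]=[N:2]C`, which bears C1 and N2.

Two bonds form, C6-C1 and C4-N2, while C1-N2 drops to a single bond and N5-C6 drops from a triple to a double bond. The reacting atoms carry few groups: C6 bears a propyl chain, C4 two methyl groups, N2 one methyl group and C1 two hydrogens. Three questions stand open. How far have the new bonds come at the saddle point? Which pairing of frontier orbitals lies closer in energy? What does it take, in electronic energy, to bend each partner into shape?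

The optimised saddle point has C6-C1 at 2.27 Å and C4-N2 at 2.50 Å at the transition state. The ring of the product carries C6-C1 measuring 1.51 Å at the product end of the path and C4-N2 measuring 1.48 Å. For a measure of progress, by bond order is meant the Wiberg bond order in the IAO basis, by charge the IAO charge, at B3LYP-D3(BJ)/def2-SVP. The bond order of C4-N2 at the transition state, 0.17, is smaller than that of C6-C1, 0.30. Along the way to the product, C6-C1 has covered 28% of the way to its product bond order at the transition state, and C4-N2 has covered 17% of the way to its product bond order. Of the bonds already present in the partners, the calculation shows a bond order of 1.68 for C1-N2 and a bond order of 1.48 for N5-C4. Taking the forming bonds as a pair, the two forming bonds have made 22% of their change in bond order on average, and the structure has a synchronicity of 0.75 at the transition state. The transition state is early, and along the path the bonds change in one stage.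

What of the charges at the two carbon ends that meet? C6 carries -0.11 e on C6 at the reactant end of the path and 0.01 e on C6 at the transition state. Its partner atom C1 carries -0.09 e on C1 at the reactant end of the path and -0.13 e on C1 at the transition state.

Turning to energies, here the level is ωB97M-V/def2-TZVP//B3LYP-D3(BJ)/def2-SVP in the gas phase, energies are told in electronic energy with zero-point energy and a barrier is measured from the separated molecules, save where something else is named. For the frontier orbitals, the gap from the HOMO of partner B to the LUMO of partner A at B3LYP-D3(BJ)/def2-SVP, 7.1 eV, is larger than the gap from the HOMO of partner A to the LUMO of partner B at B3LYP-D3(BJ)/def2-SVP, 4.6 eV. As for the shape of each partner at the saddle point, the electronic distortion energy of partner B at B3LYP-D3(BJ)/def2-SVP in the gas phase, 5.3 kcal/mol, is smaller than that of partner A, 9.3 kcal/mol. Against these costs stands an electronic interaction energy of -16.1 kcal/mol between the two distorted partners at the transition state at B3LYP-D3(BJ)/def2-SVP in the gas phase.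

How high is the climb from the separated molecules? Level after level on the same structures (the saddle point and the minima on both sides, from B3LYP-D3(BJ)/def2-SVP), the barrier in electronic energy with zero-point energy above the separated molecules in the gas phase reads 2.2 kcal/mol at M06-2X/6-311+G(d,p), 3.4 kcal/mol at M06-2X/def2-TZVP, 3.9 kcal/mol at ωB97X-D/def2-TZVP and 3.0 kcal/mol at ωB97M-V/def2-TZVP. And where does the step end? The path closes with a -65.5 kcal/mol reaction energy at ωB97M-V/def2-TZVP//B3LYP-D3(BJ)/def2-SVP in the gas phase, in electronic energy with zero-point energy, between the separate, relaxed molecules of the two sides.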